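`Fc1c(F)c(F)c([C:2](=[O:7])[CH2:1][B:6]2OCCCO2)c(F)c1F`

Bonds to track on this one: B6-O7 and B6-C1, in `Fc1c(F)c(F)c([C:2](=[O:7])[CH2:1][B:6]2OCCCO2)c(F)c1F>>Fc1c(F)c(F)c([C:2]([O:7][B:6]2OCCCO2)=[CH2:1])c(F)c1F`. The step drawn here, read from left to right, is a 1,3-shift of boron from carbon to oxygen in an alpha-boryl ketone.

Left side to begin with. The reactant is a ketone: C2 is the carbonyl carbon, double-bonded to O7, and its two other neighbours are the pentafluorophenyl group and the methylene carbon C1. C1 carries two hydrogens and B6. B6 has three neighbours here: C1 and the two oxygens of its ring. That dioxaborinane ring has six ring atoms: one boron, two oxygens and a chain of three carbons running between the oxygens. The aryl ring has fluorine on all five of its carbons that are free of the ketone link. Read along the chain, the reacting atoms run B6, C1, C2, O7, with boron and oxygen at the two ends of a four-atom stretch.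

Now the right side. The product is an enol borate. B6-O7 forms, a new bond between the two ends of that stretch, and B6-C1 breaks. C2-O7 drops to a single bond. C1-C2 rises to a double bond. C1 is now a terminal methylene end, bonded to no heavy atom besides C2. C2 bears the aryl group, O7 and the double bond to C1. O7 bridges C2 and B6. B6 is bonded to three oxygens, O7 and the two of its ring.

The energies are electronic, in the gas phase; reaction energies are differences between the reactant and the product, each at its lowest located minimum; both levels are run on one set of geometries, from B3LYP-D3(BJ)/def2-SVP. The reaction energy of this step is -15.1 kcal/mol at M06-2X/def2-TZVP, -10.7 kcal/mol at ωB97M-V/def2-TZVP; the shift is +4.4 kcal/mol. Over 88 counted steps of this class, shifts run from +2.5 kcal/mol to +3.7 kcal/mol in eight cases of ten, with a median of +3.2 kcal/mol; this step, one of those counted, lies over that span. For a further step of this class, add 3.2 kcal/mol to its reaction energy at M06-2X/def2-TZVP to estimate the one at ωB97M-V/def2-TZVP, give or take 0.7 kcal/mol, as far as that span reaches from the median; what the margin covers is the shift's spread among the counted steps, not the error of either level. On this step: -15.1 kcal/mol plus 3.2 kcal/mol gives -11.9 kcal/mol, against -10.7 kcal/mol at ωB97M-V/def2-TZVP; the two values lie 1.2 kcal/mol apart, outside the margin; if the 3.2 kcal/mol is left out, the gap comes to 4.4 kcal/mol.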